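Which bonds have to be made and broken in `C[C:2](O)([CH:3]=O)[C:6](C)(C)[OH:1]>>C[C:2](O)=[C:6](C)C.O=[CH:3][OH:1]`: C3-O1, C2-C3, C6-O1? Sorted by what happens to the bonds, this step stands with steps that start from one molecule, from two public data sets, recomputed alike, in which likewise a carbon-oxygen bond forms, a carbon-carbon bond breaks, a carbon-oxygen bond breaks and a carbon-carbon single bond becomes a double bond. The sorting looks at the changing bonds and at which of them share an atom, at nothing beyond in the molecule; the members hold up to 10 non-hydrogen atoms. What do you start from? One molecule, an aldehyde with hydroxyl groups on two neighbouring carbons. C3 is the aldehyde carbon: it bears its hydrogen and its doubly bonded oxygen, and it is joined to C2. C2 carries a methyl group and a hydroxyl group, and it is joined to C6. C6 carries two methyl groups and the hydroxyl group whose oxygen is O1. Where does O1 stand relative to C3 in this molecule? Three bonds away, by way of C6 and C2. You can now draw the saddle point in outline: there, the reacting atoms C2, C3, O1 and C6 form a ring of four atoms. And what comes out? Two molecules. The new C3-O1 bond gives formic acid, in which C3 bears its hydrogen, its doubly bonded oxygen and O1 with its hydrogen. The other product is an enol: C2-C6 rises to a double bond, with a methyl group and a hydroxyl group on C2 and two methyl groups on C6. Both barriers are electronic energies in the gas phase, counted from the minimum at the reactant end of the path, on geometries from B3LYP-D3(BJ)/def2-SVP. 47.2 kcal/mol at B3LYP-D3(BJ)/def2-SVP, 51.7 kcal/mol at ωB97M-V/def2-TZVP: this step's barrier moves by +4.5 kcal/mol between the two. The 343 steps of its class computed alike show +3.6 kcal/mol in the median for that change, eight of ten between +0.9 kcal/mol and +6.6 kcal/mol: this step lies inside that span. Add the class's median to a barrier at B3LYP-D3(BJ)/def2-SVP: in eight of ten or more of these steps the sum lay within 3.0 kcal/mol of the barrier at ωB97M-V/def2-TZVP; on a next step of the class allow for as much. If nothing is added, this step's barrier at B3LYP-D3(BJ)/def2-SVP is 4.5 kcal/mol off the one at ωB97M-V/def2-TZVP; the sum with the median, 50.8 kcal/mol, is 0.9 kcal/mol off, within the allowance. This step is one of the 343 steps counted.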